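The forecaster could see the two drawn structures, the list of bonds that change, the level and the medium; no energy, length or bond order of the calculation was available to it. The reactant is `C=C/C=C\[C@@H](C)CCC`, written with labels as `CCC[C@H:4](C)/[CH:2]=[CH:9]\[CH:7]=[CH2:5]`, and the product is `[CH3:5]/[CH:7]=[CH:9]\[CH:2]=[C:4](/C)CCC`. C4 carries a methyl group, a propyl group, the hydrogen H4 and the carbon C2. From C2 the chain runs through C9 and C7 to the methylene end C5. In the step H4-C4 breaks and H4-C5 forms. In the drawn structures C4-C2 rises to a double bond and C2-C9 drops to a single bond. Likewise C9-C7 rises to a double bond and C7-C5 drops to a single bond. No other atom of the molecule takes part, and both drawn structures are free of formal charges.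

The forecaster reasoned that the hydrogen would pass from one carbon end to the other in a closed cyclic array, with no charged or radical species on the way. It thought that the two alkyl groups on the carbon of origin should weaken the bond to the migrating hydrogen. It also expected the step to run downhill, since the product would hold a more substituted alkene than the reactant, and it reasoned that this should lower the barrier. Against this the forecaster argued that a hydrogen only partly bonded to each end should be intrinsically costly. It expected the entropic price to stay small, because the shift would take place within one molecule. From these considerations the forecaster inferred its value for the barrier. For the geometry the forecaster assumed that the hydrogen would be shared almost equally between the two carbons. It expected the hydrogen to lean toward its origin, so that the breaking bond would be the shorter of the two partial bonds. The overall position of the transition state was guessed as central.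

The geometry of the saddle point comes before the energy. In the optimised structure there is a single imaginary frequency of 1541i cm-1. The hydrogen starts from an H4-C4 distance of 1.10 Å at the reactant end of the path. The saddle point has an H4-C4 distance of 1.44 Å at the transition state. The forecast of 1.40 Å for H4-C4 is 0.04 Å shorter than the calculated value and counts as a hit. On the other side of the hydrogen the optimised geometry shows an H4-C5 distance of 1.43 Å. For this new contact, the forecast of 1.45 Å for H4-C5 is 0.02 Å longer than the calculated value and counts as a hit.

The next question is how far each bond has changed. Here charges are IAO charges and bond orders are Wiberg bond orders in the IAO basis, at B3LYP-D3(BJ)/def2-SVP. The two bonds to hydrogen show a bond order of 0.45 for H4-C4 at the transition state and a bond order of 0.47 for H4-C5. Along the carbon chain the analysis finds a bond order of 1.31 for C4-C2, a bond order of 1.48 for C2-C9 and a bond order of 1.44 for C9-C7. The remaining link has a bond order of 1.40 for C7-C5. Counted as progress, H4-C4 has covered 52% of the way to its product bond order, and H4-C5 has covered 48% of the way to its product bond order. As to where the saddle point lies on the path, the blind forecast that the transition state would be central holds: this is a central transition state.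

What remains is the height of the saddle point. For the energies, the level is ωB97M-V/def2-TZVP//B3LYP-D3(BJ)/def2-SVP in the gas phase and the energies are given in free energy (low modes after Grimme, 1 M), unless something else is named; a barrier is counted from the reactant at its lowest located minimum. The calculation gives a 38.3 kcal/mol barrier in free energy (low modes after Grimme, 1 M) above the reactant at its lowest located minimum at ωB97M-V/def2-TZVP//B3LYP-D3(BJ)/def2-SVP in the gas phase. Set against that number, the blind forecast of 33.0 kcal/mol for the barrier in free energy (low modes after Grimme, 1 M) above the reactant at its lowest located minimum at ωB97M-V/def2-TZVP//B3LYP-D3(BJ)/def2-SVP in the gas phase lies 5.3 kcal/mol under the calculated value.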